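`COC(=O)[C@@H]1C[C@H:5]2[N:8]=[N:4][C@:7]1(C)[N:6]=[N:9]2>>COC(=O)[C@@H]1C[CH:5]=[N:8][N:4]=[C:7]1C.[N:9]#[N:6]`

`C[C@@:7]12CC[C@@H:5]([N:8]=[N:4]1)[N:9]=[N:6]2>>C[C:7]1=[N:4][N:8]=[CH:5]CC1.[N:9]#[N:6]`

Taken from left to right as drawn, each of the two reactions is a retro-Diels-Alder loss of dinitrogen from the bridged adduct of an azine and an alkene or allene.

The single change between the two structures is one group: the methoxycarbonyl member carries a methoxycarbonyl group on a ring carbon where the hydrogen member carries a hydrogen atom. On the left-hand side of each reaction stands one bridged molecule with C5 and C7 as its bridgeheads, joined by three bridges: N8 and N4 with a nitrogen-nitrogen double bond between them, N6 and N9 with another, and a chain of two carbons. On the right-hand side stand two molecules: a six-membered ring running through C5, N8, N4, C7 and the two chain carbons, and dinitrogen, formed of N9 and N6. The same bonds change in both reactions. C7-N6 and N9-C5 break. C7-N4 rises to a double bond, as does C5-N8. N6-N9 rises to a triple bond, and N8-N4 drops to a single bond. The carbon that bears the changed group is the chain carbon bonded to C7, on the left-hand side and on the right-hand side alike. The group sits next to C7, on no atom whose bonds change, and a methylene carbon stands between its ring carbon and C5.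

The four reaction energies are electronic energies, computed for the gas phase; the four numbers rest on the structures optimised at B3LYP-D3(BJ)/def2-SVP; reaction energies are ranked with their signs, the more negative being the lower, and not ranked at 1.0 kcal/mol or less apart; right-hand side less left-hand side, taken between the separate, relaxed molecules of the two sides: that is either member's reaction energy. At B3LYP-D3(BJ)/def2-SVP, -33.6 kcal/mol is computed as the reaction energy of the methoxycarbonyl member, -32.3 kcal/mol as that of the hydrogen member, so that the methoxycarbonyl member lies 1.3 kcal/mol lower. The reaction energies at B3LYP-D3(BJ)/def2-TZVP are -38.8 kcal/mol (the methoxycarbonyl member) and -37.3 kcal/mol (the hydrogen member); the two differ by 1.5 kcal/mol, with the methoxycarbonyl member the lower. Run the hydrogen member's reaction forwards and the methoxycarbonyl member's backwards, on paper: the energy of that exchange is the hydrogen member's reaction energy less the methoxycarbonyl member's. Between B3LYP-D3(BJ)/def2-SVP and B3LYP-D3(BJ)/def2-TZVP the shifts in reaction energy are -5.2 kcal/mol for the methoxycarbonyl member, -5.0 kcal/mol for the hydrogen member: the difference goes from +1.3 kcal/mol to +1.5 kcal/mol, a change of 0.2 kcal/mol. Within the class (416 counted pairs from 385 reactions), this change of level shifts a reaction energy by 5.7 kcal/mol and the difference within a pair by 0.2 kcal/mol, median sizes; in eight pairs out of ten the difference changes by at most 0.5 kcal/mol; of 191 pairs with a lower member at B3LYP-D3(BJ)/def2-SVP, that member is still the lower at B3LYP-D3(BJ)/def2-TZVP in 182, the other one in none, and the call is too close in 9; this pair is one of the pairs counted for the class. Given a further pair from this class, the difference at B3LYP-D3(BJ)/def2-SVP is kept as the estimate at B3LYP-D3(BJ)/def2-TZVP, with 0.5 kcal/mol either way covering eight cases out of ten; of the 191 ranked pairs the ranking survives in 182; for a single reaction energy the median shift is 5.7 kcal/mol: at least twice a difference's 0.2 kcal/mol; whether either level is right in itself, these counts do not say. Carried over unchanged, this pair's difference would be off by 0.2 kcal/mol, within the 0.5 kcal/mol allowed; the methoxycarbonyl member stays the lower member, at B3LYP-D3(BJ)/def2-SVP and at B3LYP-D3(BJ)/def2-TZVP.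

How often such an estimate holds was counted on some computed cases of the class; for further cases it may hold less often.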